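In `[CH:8]#[N+:3][S-:9].c1coc([C:1]2=[CH:4]CCCC2)n1>>c1coc([C@@:1]23CCCC[C@@H:4]2[S:9][N:3]=[CH:8]3)n1` two bonds have to be made: C8-C1 forms and S9-C4 forms. Neither of the other two changes breaks anything outright, for C8-N3 drops to a double bond and C1-C4 drops to a single bond. Start with the three-atom partner, the nitrile sulfide `[CH:8]#[N+:3][S-:9]`. C8 bears one hydrogen and a triple bond to N3, N3 carries a formal positive charge, and S9 carries a formal negative charge. The two ends of this chain, C8 and S9, are the atoms that take up new partners, while N3 in the middle takes none. The other partner is the cyclohexene `c1coc([C:1]2=[CH:4]CCCC2)n1`. Its double bond joins C1 and C4, and four methylene groups complete the six-membered ring. C4 bears one hydrogen. C1 bears none and carries instead an oxazole ring, attached through the ring carbon that lies between oxygen and nitrogen. The labels fix the orientation: the carbon end of the chain goes to the substituted C1, and the sulfur end goes to C4. The product as drawn is `c1coc([C@@:1]23CCCC[C@@H:4]2[S:9][N:3]=[CH:8]3)n1`. A new five-membered ring runs through C1, C4, S9, N3 and C8, and it shares C1-C4 with the six-membered ring. C1 is now bonded to four carbons, one of them in the oxazole ring, and C4 is bonded to sulfur. Both formal charges are gone from the drawing, and the nitrogen-sulfur bond is a single bond on both sides of the arrow. How high is the barrier to this change, and how far does it differ from one setting to another?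

No structure was relaxed in a solvent: each number there rests on single points at the gas-phase geometries and is set against the gas phase; energies are electronic, at B3LYP-D3(BJ)/def2-SVP, the barrier counted from the complex of the two partners; 0.5 kcal/mol or less counts as about the same. For this step the calculation gives a barrier of 17.1 kcal/mol in the gas phase. In acetonitrile the conductor-like model lowers the barrier by 0.8 kcal/mol and SMD lowers it by 0.9 kcal/mol. The hydrogen on C8 and the hydrogen on C4 stay on those atoms in the product as drawn. In toluene the conductor-like model lowers the barrier by 0.5 kcal/mol and SMD raises it by 0.2 kcal/mol: both count as about the same as in the gas phase. Acetonitrile and toluene leave the barrier about where the other does, 0.3 kcal/mol apart, both in the conductor-like model. Charges are IAO charges. The labelled atoms are, as drawn, C8, N3 and S9 of the three-atom chain and C1 and C4 of the carbon-carbon double bond; at them C8-C1 and S9-C4 form, C8-N3 drops to a double bond and C1-C4 drops to a single bond. Signs aside, the labelled atoms bear about as much charge at the transition state as at the reactant end of the path. Of every 100 steps computed alike whose labelled atoms bear about as much charge, signs aside, at the transition state, acetonitrile in the conductor-like model lowers the barrier in 46, leaves it about the same in 36 and raises it in 18: this step is one of the 46 with the lower barrier; in SMD acetonitrile lowers this step's barrier.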